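`[Pd+:2](<-[OH:6][B-:3]1([c:5]2ccc(cc2)F)OCCO1)(<-[P:1](c1ccccc1)(c1ccccc1)c1ccccc1)[c:4]1c2n(nc1-c1ccccc1)c(C)nc(C)n2`

Two aryl groups to keep apart: a fluorophenyl group sits on boron through C5, and a fused bicyclic heteroaryl group sits on palladium through C4, the latter carrying a phenyl group and two methyl groups. Here is the step: `[Pd+:2](<-[OH:6][B-:3]1([c:5]2ccc(cc2)F)OCCO1)(<-[P:1](c1ccccc1)(c1ccccc1)c1ccccc1)[c:4]1c2n(nc1-c1ccccc1)c(C)nc(C)n2>>[Pd:2](<-[OH:6][B:3]1OCCO1)([c:5]1ccc(cc1)F)(<-[P:1](c1ccccc1)(c1ccccc1)c1ccccc1)[c:4]1c(nn2c(C)nc(C)nc21)-c1ccccc1` What happens here is the transmetalation of an aryl boronate to palladium. The fluorophenyl group is the traveller: Pd2-C5 forms and C5-B3 breaks. OrbMol v2 (a neural network potential) gave the energies and coordinates. What else is on the metal? Pd2 carries triphenylphosphine through P1. The last contact comes from O6, a hydroxyl oxygen on B3 that gives both electrons to Pd2. Boron also sits in a ring with the two oxygens of an ethanediol bridge, and at the end that ring and O6 are still on B3, while the heteroaryl group stays on Pd2.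

The drawing leaves things open. How far has the aryl group travelled at the saddle point? Does boron change shape on the way, and how early? Which groups face each other around the metal? Do the other contacts move? What does the step cost?

First, the arrangement before anything moves. At the start C5 is bound to B3 and already reaches the fourth site on Pd2. Now the transfer itself. Pd2-C5 runs from 2.30 Å through 2.12 Å in the transition state to 2.03 Å. C5-B3 passes from 1.64 Å at the start to 2.03 Å in the transition structure. The total of the angles between the oxygens at B3 reads 343° at the saddle, against 327° at the start and 360° at the end. Next, the layout of the four contacts. Around Pd2, C5 faces P1 and O6 faces C4 in the transition state. At the transition state the angle P1-Pd2-C5 is 178°, at the end 175°. The remaining contacts come last. Pd2-O6 is 2.11 Å at the start and 2.14 Å at the saddle. At the start Pd2-P1 is 2.24 Å, at the saddle point 2.30 Å, at the end 2.36 Å. Pd2-C4 is 1.97 Å at all three points. The potential approximates ωB97M-V/def2-TZVPD.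

Now the energies. Numbers mean gas-phase electronic energy, measured from the starting minimum. Getting to the saddle point takes a barrier of 11.5 kcal/mol. The path started from one starting conformer. The second minimum sits 1.1 kcal/mol below the first. The second minimum then sits behind a barrier of 12.6 kcal/mol for the way back. The earlier and later steps of the cycle were left out.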